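The same two starting structures, the ylide `C=C/[CH:9]=[N+:6](\C)[CH2-:4]` and the alkyne `C[C:1]#[C:7]CC#N`, open two paths, and what differs between them is which end of one molecule meets which end of the other. In the ylide, C9 carries the vinyl group and is double-bonded to N6, N6 carries a methyl group and the formal positive charge, and C4 is the methylene end with the formal negative charge. In the alkyne, C1 carries a methyl group, C7 carries a cyanomethyl group, and a triple bond joins the two. Each end of the ylide must therefore find one end of that triple bond, and there are two ways to pair them.

Path 1 is drawn `C=C/[CH:9]=[N+:6](\C)[CH2-:4].C[C:1]#[C:7]CC#N>>C=C[C@H:9]1[N:6](C)[CH2:4][C:7](CC#N)=[C:1]1C`: C9-C1 forms and C4-C7 forms, and the methyl-bearing ring carbon ends up bonded to C9. Path 2 is drawn `C=C/[CH:9]=[N+:6](\C)[CH2-:4].C[C:1]#[C:7]CC#N>>C=C[C@@H:9]1[N:6](C)[CH2:4][C:1](C)=[C:7]1CC#N`: C9-C7 forms and C4-C1 forms, and the cyanomethyl group now stands on the ring carbon bonded to C9. As drawn, two bonds form on each path and none breaks. The vinyl group, both methyl groups and the cyano group take no part in the bond changes. The products `C=C[C@@H:9]1[C:1](C)=[C:7](CC#N)[CH2:4][N:6]1C` and `C=C[C@H:9]1[C:7](CC#N)=[C:1](C)[CH2:4][N:6]1C` each hold a ring of five atoms, built from C9, N6, C4, C1 and C7. In both rings C9-N6 drops to a single bond, and a double bond joins C1 and C7. The two products differ in where the methyl and cyanomethyl groups stand on that ring.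

At the transition state of each path, the reacting atoms form a ring of five atoms. Bond orders are Wiberg bond orders in the IAO basis, at B3LYP-D3(BJ)/def2-SVP. How far has each forming bond come at its transition state? Does swapping the partners of C9 and C4 change those figures? How high is each barrier, and can the two be told apart?

Take path 1, with C9 meeting C1 and C4 meeting C7: C9-C1 stands at 17% of its change in bond order at the transition state of path 1, and C4-C7 stands at 24% of its change in bond order. Path 2 pairs the atoms the other way, C9 with C7 and C4 with C1: C9-C7 stands at 18% of its change in bond order at the transition state of path 2, and C4-C1 stands at 24% of its change in bond order.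

The next question is how high each path reaches. The level here is ωB97M-V/def2-TZVP//B3LYP-D3(BJ)/def2-SVP in the gas phase and the kind of energy electronic energy, save where another is named; a barrier is measured from the separated molecules. Set side by side, the barrier in electronic energy above the separated molecules at ωB97M-V/def2-TZVP//B3LYP-D3(BJ)/def2-SVP in the gas phase on path 2, -1.2 kcal/mol, and that on path 1, -1.1 kcal/mol, are about the same. For the gap itself, the barrier in electronic energy above the separated molecules at ωB97M-V/def2-TZVP//B3LYP-D3(BJ)/def2-SVP in the gas phase of path 1 and that of path 2 lie 0.1 kcal/mol apart, which counts as about the same. As to a verdict between the two pairings, path 2 and path 1 lie too close to name a winner.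

What remains is to place the two saddle points and compare them. Where does each stand on the way from the separated ylide and alkyne to the ring? The transition state is early in both paths. Seen side by side, the two paths are about the same in the mean share of their change in bond order that the two forming bonds have made and the synchronicity, all at the transition state.

Now the ends of the two paths, the two rings with their methyl and cyanomethyl groups exchanged. The reaction energy in electronic energy between the separate, relaxed molecules of the two sides at ωB97M-V/def2-TZVP//B3LYP-D3(BJ)/def2-SVP in the gas phase on path 2, -85.6 kcal/mol, and that on path 1, -84.9 kcal/mol, are about the same.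

The geometries of the two saddle points come with energies of their own. The barrier in electronic energy above the separated molecules at B3LYP-D3(BJ)/def2-SVP in the gas phase on path 2, -3.7 kcal/mol, and that on path 1, -3.6 kcal/mol, are about the same.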